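A: Start with what is drawn. The reactant is `C/C(=C/N)CC(=O)O`, with labels `C/[C:1](C[C:3](O)=[O:9])=[CH:2]/N`. C1 carries a methyl group and a methylene group, and it is doubly bonded to C2. C2 carries the amino group and one hydrogen. The methylene group links C1 to C3, the carbon of the carboxylic acid group, which holds a hydroxyl group and the doubly bonded O9.

B: And the product?

A: It is `C[C@@:1]12C[C@:3]1(O)[O:9][C@@H:2]2N`. C3-C1 forms and C2-O9 forms. C1-C2 drops to a single bond, and C3-O9 drops to a single bond. The four reacting atoms make a ring of four. C1 and C3 were already joined through the methylene carbon, so a ring of three closes beside it.

B: What would one expect from that, with no numbers at hand?

A: The forecaster reasoned that the amino group on C2 should make C1 the attacking carbon. It pictured C3 as the carbon that would be attacked. The forecaster expected C3-C1 to change before C2-O9, with O9 closing onto C2 only afterwards. The forecaster concluded that the path would therefore run in two stages over a single transition state.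

B: And the position of that transition state?

A: The forecaster argued that two small fused rings should make the product much higher in energy than the reactant. It reasoned that the transition state should therefore be late. The forecaster also expected a very large barrier, since it thought a four-membered closure would be disfavoured.

B: Then let us walk the path. What conventions hold?

A: For the energies, unless something else is named, an energy here is an electronic energy at B3LYP-D3(BJ)/def2-SVP in the gas phase, and a barrier is counted from the minimum at the reactant end of the path. For the bonds, the charges are IAO charges and the bond orders are of Wiberg's kind, in the IAO basis.

B: Where do the two pairs of atoms stand at the start of the stretch?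

A: There the calculation gives this much: 5% into the stretch of the path in which the bonds change, the electronic energy at B3LYP-D3(BJ)/def2-SVP in the gas phase stands at 37.2 kcal/mol above the minimum at the reactant end of the path; C3-C1 is 2.04 Å long (bond order 0.11), C2-O9 is 2.49 Å long (0.02).

B: Next, the top. Where does it lie?

A: By the calculation, the transition state lies at 52% of the stretch of the path in which the bonds change. On the position: the blind forecast that the transition state would be late does not hold: judged by how far the bond changes have come, the transition state is central.

B: How high is it?

A: The calculation gives a barrier of 71.0 kcal/mol in electronic energy above the minimum at the reactant end of the path at B3LYP-D3(BJ)/def2-SVP in the gas phase. A second level on the same geometry gives a barrier of 69.8 kcal/mol in electronic energy above the minimum at the reactant end of the path at ωB97M-V/def2-TZVP//B3LYP-D3(BJ)/def2-SVP in the gas phase. On the height: the blind forecast of 55.0 kcal/mol for the barrier in electronic energy above the minimum at the reactant end of the path at B3LYP-D3(BJ)/def2-SVP in the gas phase came out 16.0 kcal/mol too low.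

B: How do the two new bonds compare at the top?

A: According to the calculation, at the transition state, C3-C1 is further along than C2-O9.

B: And along the whole stretch?

A: The calculation finds that C3-C1 reaches half of its change at 41% of the stretch of the path in which the bonds change, and C2-O9 reaches half of its change at 64% of that stretch. On the sequence: the blind forecast that C3-C1 would change before C2-O9 along the path has the numbers leaning in its favour: they put C3-C1 ahead, though not by enough on every measure for a firm call.

B: Does the profile divide into parts?

A: On the shape: the forecast that the path would run in two stages does not hold: the path has a single stage.

B: Then look at the product end, at both rings' new bonds.

A: At that end the calculation has it that 100% into the stretch of the path in which the bonds change, the electronic energy at B3LYP-D3(BJ)/def2-SVP in the gas phase stands at 55.8 kcal/mol above the minimum at the reactant end of the path; C3-C1 is 1.50 Å long (bond order 0.88), C2-O9 is 1.61 Å long (0.76).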